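`[Pd+:3]<-1<-2([c:2]3c(c(COCc4c(O)ccc(c4)O)cc(c3)O)O)(<-[CH2:1]=[CH:6]1C(=O)OC)<-[P:5](C)(C)CCC[P:4]2(C)C`

Begin with what stays put on both sides of the step: the aryl ring with its hydroxy groups and its ether side chain, the methyl ester on C6, and both P4 and P5 on Pd3. Now look at the whole step: `[Pd+:3]<-1<-2([c:2]3c(c(COCc4c(O)ccc(c4)O)cc(c3)O)O)(<-[CH2:1]=[CH:6]1C(=O)OC)<-[P:5](C)(C)CCC[P:4]2(C)C>>[Pd+:3]1<-2<-3(<-[cH]4c(O)cc(c([c:2]24[CH2:1][C@@H:6]1C(=O)OC)O)COCc1c(O)ccc(O)c1)<-[P:5](CCC[P:4]3(C)C)(C)C`

The drawing shows an insertion of an alkene into a bond between cationic palladium and an aryl carbon. Arrows in the drawing mark atoms through which ligands lend electrons to the metal, and neighbouring carbons with arrows are held side-on as one unit. Both energies and geometries were produced by a neural network potential named OrbMol v2.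

What sits on the metal? The ligands of Pd3 at the start include bis(dimethylphosphino)propane. Pd3 also carries the aryl ring through C2 and holds the alkene C1-C6 of an acrylate ester side-on. Which atoms move? In the drawing C2-C1 forms while Pd3-C1 breaks, Pd3-C2 loosens and C1-C6 drops from a double to a single bond. In the product C6 carries Pd3, the methyl ester and C1. And where does the aryl ring finish? At the end the ring that moved is held side-on by Pd3, through C2 and a neighbouring carbon, drawn as two arrows.

The drawing leaves you some questions. What is the total charge, and does a partner ion sit nearby? The whole is a singly charged cation, taken without a counterion. Which atoms stand opposite each other on the metal? At the start C2 stands across Pd3 from P5, at the end C6 from P4, and no rearranged form was examined. Does the alkene have to turn before it reacts? The alkene starts near the plane of the other ligands, so no turn from an upright form is in the barrier.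

Now follow the shape through the three points. How does the new bond form? At the start C2-C1 is 2.59 Å, at the transition state 2.07 Å, at the end 1.52 Å. What about the bond that the aryl ring holds to the metal? Pd3-C2 runs from 2.05 Å at the start to 2.12 Å in the transition state. And the metal's hold on the alkene? Pd3-C1 stands at 2.36 Å in the transition state, against 2.37 Å at the start and 2.72 Å at the end. Pd3-C6 runs from 2.15 Å at the transition state to 2.09 Å at the end. Inside the old alkene, what do you read? C6-C1 runs from 1.36 Å through 1.41 Å at the saddle point to 1.52 Å.

Does the phosphine chelate feel the step? Pd3-P5 reads 2.32 Å in the transition structure, against 2.39 Å at the start and 2.26 Å at the end. Pd3-P4 goes from 2.27 Å through 2.30 Å at the transition state to 2.36 Å. The angle P5-Pd3-P4 is 90° at the start, 90° in the transition structure and 91° at the end.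

You have the shape; now turn to the energies. OrbMol v2 aims to copy ωB97M-V/def2-TZVPD, and a small network taught at that level on similar steps corrected its electronic energies. What does the climb cost you? Barriers count from the starting minimum, in gas-phase electronic energy, save where noted. You pay a barrier that comes to 4.6 kcal/mol in electronic energy. A single initial conformer lies behind the barrier. The product faces a return barrier of 23.7 kcal/mol in electronic energy. The second minimum sits 19.1 kcal/mol below the first in electronic energy. Thermal terms come from the uncorrected potential. The step then carries a barrier that comes to 4.6 kcal/mol in free energy (298 K, one atmosphere, Grimme's treatment of low modes). In free energy at 298 K the end lies at -16.8 kcal/mol against the start.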